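`FC(F)(F)[S@:5]([S:9][CH3:2])=[O:1]>>[CH2:2]=[S:9].FC(F)(F)[S:5][OH:1]`

`Brc1ccc([S@:5]([S:9][CH3:2])=[O:1])cc1>>[CH2:2]=[S:9].Brc1ccc([S:5][OH:1])cc1`

The two reactions shown share their class: either one, taken from left to right as drawn, is a syn elimination of a thiosulfinate over five centres, giving a thiocarbonyl compound and a sulfenic acid.

The working part of the left-hand side is the same in the trifluoromethyl member and the 4-bromophenyl member: a methyl carbon, C2, carrying H2, is bonded to S9; S9 is bonded to S5; and S5 carries O1 through a double bond. Each left-hand side is one molecule. Each right-hand side is two molecules: the thiocarbonyl compound, identical for both members and made up of C2 and S9, and a sulfenic acid, which holds S5, O1 and H2. Comparing the two sides, H2-O1 is the new bond on the right. H2-C2 and S9-S5 are gone. C2-S9 rises to a double bond, and S5-O1 drops to a single bond. The one group that is changed is the group on S5: a trifluoromethyl group in the trifluoromethyl member, a 4-bromophenyl group in the 4-bromophenyl member. On both sides of each reaction it sits directly on S5, an atom whose bonds change. In the 4-bromophenyl group, the bromine stands on the ring position opposite the carbon bonded to S5.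

Both reaction energies are defined alike: the difference between the separate, relaxed molecules of the two sides, with the left-hand side subtracted; the structures of reactants and products were optimised once, in the gas phase, and both media use them; only the medium changes; the reaction energies stay electronic and at B3LYP-D3(BJ)/def2-SVP; lower means more negative or less positive, and a lower member is named only where the two differ by more than 1.0 kcal/mol. The trifluoromethyl member has a reaction energy of 16.6 kcal/mol in the gas phase, the 4-bromophenyl member one of 20.7 kcal/mol; the difference comes to 4.1 kcal/mol, and the lower value belongs to the trifluoromethyl member. For the reaction energy in a conductor-like polarizable continuum model of acetonitrile the calculation returns 14.1 kcal/mol for the trifluoromethyl member and 18.4 kcal/mol for the 4-bromophenyl member; the difference comes to 4.3 kcal/mol, and the lower value belongs to the trifluoromethyl member. Subtracting the trifluoromethyl member's reaction energy from the 4-bromophenyl member's gives the energy of a formal exchange: the 4-bromophenyl member's reaction forwards, the trifluoromethyl member's backwards. The trifluoromethyl member's reaction energy shifts by -2.5 kcal/mol between the gas phase and the conductor-like model of acetonitrile; the 4-bromophenyl member's shifts by -2.3 kcal/mol: the difference goes from +4.1 kcal/mol to +4.3 kcal/mol, a change of 0.2 kcal/mol. For this class the count runs over 64 pairs, which draw on 51 reactions: 0.5 kcal/mol is the median size of a difference's change, 2.3 kcal/mol that of a reaction energy's shift; in eight pairs out of ten the change is 1.2 kcal/mol or less; ranking is possible in the gas phase for 52 pairs: in the conductor-like model of acetonitrile the ranking comes out the same in 47, opposite in none, too close to call in 5; this pair was itself counted. If a further pair from the class is to be judged, the difference in the gas phase is kept as the estimate in the conductor-like model of acetonitrile, with 1.2 kcal/mol either way covering eight cases out of ten; the ranking is kept in 47 of 52 ranked pairs; single reaction energies are shifted at least twice as much, 2.3 kcal/mol against 0.5 kcal/mol in the median; the accuracy of the continuum model is not what these counts test. In this pair the difference changes by 0.2 kcal/mol, within the rule's 1.2 kcal/mol; and the trifluoromethyl member keeps the lower reaction energy from the gas phase to the conductor-like model of acetonitrile.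

How often such an estimate holds was counted on some computed cases of the class; for further cases it may hold less often.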